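Groups on and next to the reacting atoms, read straight off the drawing: `C/C(C(=O)N(C)C)=[C:1]1\[CH2:6][C:3](=O)[O:7]1>>CC(C(=O)N(C)C)=[C:1]=[O:7].O=[C:3]=[CH2:6]`. As drawn, from left to right, this step is a [2+2] cycloreversion of a 4-alkylidene beta-lactone to two ketenes.

The reactant's ring has four atoms, running C1, C6, C3, O7 and back to C1. C1 carries no hydrogen: beyond its ring bonds to C6 and O7 it has an exocyclic carbon-carbon double bond. The other carbon of that double bond is unlabelled and bears a methyl group and a dimethylamide group, the latter attached through its carbonyl carbon. C6 is a plain methylene with two hydrogens, bonded to C1 and C3. C3 is the ring carbonyl carbon, with an unlabelled oxygen double-bonded to it, and its two ring bonds go to C6 and O7. O7 is the ring oxygen, bonded to C3 and C1 and bearing nothing else.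

All four bonds that change are ring bonds. C6-C1 breaks and C3-O7 breaks, and these two stand opposite each other in the ring. C6-C3 rises to a double bond, which makes C3 the central carbon of the new ketene `[CH2:6]=[C:3]=O`, with C6 as its methylene end and the old carbonyl oxygen on the other side. O7-C1 rises to a double bond, which makes C1 the central carbon of the second ketene `CC(=C=O)C(=O)N(C)C`, and the methyl and dimethylamide groups stay on the carbon next to it.

On geometries from B3LYP-D3(BJ)/def2-SVP throughout: electronic energies in the gas phase, with barriers from the reactant at its lowest located minimum. The barrier of this step: 48.5 kcal/mol at M06-2X/def2-TZVP; 49.1 kcal/mol at ωB97M-V/def2-TZVP; the move, +0.6 kcal/mol. Its class, 54 steps computed alike, has a median of +0.5 kcal/mol for that change, with eight of ten from +0.1 kcal/mol to +1.0 kcal/mol: this step lies inside that span. Between M06-2X/def2-TZVP and ωB97M-V/def2-TZVP the class's median move is small, +0.5 kcal/mol: on a next step of this class computed alike it is the allowance that counts: 0.5 kcal/mol around the barrier at M06-2X/def2-TZVP with the median added, as in eight of ten or more of these steps. This step's own sum, 49.0 kcal/mol, misses its barrier at ωB97M-V/def2-TZVP by 0.1 kcal/mol: within the allowance; with nothing added the two barriers lie 0.6 kcal/mol apart; this step is itself among the 54 steps counted.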